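We begin at the reactant end of the path, where every bond is still as drawn on the left. You have the structures and nothing else: `CC(C)[C:2]#[N+:1][O-:4].COC[C:7](C)=[S:6]>>COC[C@@:7]1(C)[O:4][N:1]=[C:2](C(C)C)[S:6]1`. As drawn, from left to right, this step is a 1,3-dipolar cycloaddition of a nitrile oxide to a thiocarbonyl group.

Read the left side with me. C2 carries the isopropyl group and a triple bond to N1; N1 has a formal positive charge, and O4, bonded to N1, a formal negative one. In the other molecule, C7 carries a methyl group, a methoxymethyl group and a double bond to S6.

Now read the right side. You will see a five-membered ring. Walk round it and you meet C7, O4, N1, C2 and S6. O4 now stands between N1 and C7, and S6 stands between C2 and C7. Two bonds form, C2-S6 and O4-C7. S6-C7 drops to a single bond, and C2-N1, triple on the left, is drawn double on the right. The formal charges are gone. C7 now carries four different groups: methyl, methoxymethyl, O4 and S6. The isopropyl group stays on C2.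

Two conventions hold for all that comes. The level is B3LYP-D3(BJ)/def2-SVP in the gas phase, the energies are given in electronic energy and a barrier is counted from the complex of the two partners, unless something else is named. Bond orders are Wiberg bond orders in the IAO basis and charges are IAO charges.

From here on, keep your eye on C2-S6 and O4-C7, the two new bonds. Where do these atoms stand at the opening of the stretch? Once 2% of the stretch of the path in which the bonds change lies behind, the electronic energy at B3LYP-D3(BJ)/def2-SVP in the gas phase has come to 3.6 kcal/mol above the complex of the two partners; C2-S6 measures 2.90 Å (bond order 0.04), O4-C7 measures 2.63 Å (0.06).

Along the path the bonds change in one stage. Where does the transition state lie? The transition state is reached at 39% of the stretch of the path in which the bonds change. And how high does it stand? The climb comes out as a 7.4 kcal/mol barrier above the complex of the two partners, in electronic energy at B3LYP-D3(BJ)/def2-SVP in the gas phase. Beside it stands an 8.8 kcal/mol barrier above the complex of the two partners, in electronic energy at ωB97M-V/def2-TZVP//B3LYP-D3(BJ)/def2-SVP in the gas phase. Is this transition state early or late? Early or late is judged here by the bond orders: on average the two forming bonds have come 24% of their way at the transition state (early under 40%, late over 60%), which makes it early; the place on the way, in per cent of the stretch, is a second measure.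

Now cross to the other side of the transition state. What do C2-S6 and O4-C7 measure there? Once 99% of the stretch of the path in which the bonds change lies behind, the electronic energy at B3LYP-D3(BJ)/def2-SVP in the gas phase has come to 26.0 kcal/mol below the complex of the two partners; C2-S6 measures 1.88 Å (bond order 0.97), O4-C7 measures 1.51 Å (0.87). From the point at 99% of that stretch the energy has 6.3 kcal/mol yet to fall to the minimum at the product end of the path. The calculation finds a reaction energy of -32.3 kcal/mol between the minima at the two ends of the path, in electronic energy at B3LYP-D3(BJ)/def2-SVP in the gas phase.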